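In `CC(C)O[C:4](=[O:5])[CH:2]=[C:9]=[O:3]` the ketene carbon C9 carries O3 and is joined through C2 to C4, the carbon of an isopropyl ester group whose carbonyl oxygen is O5. In `CO[C:10]#[CH:7]` a methoxy group sits on the alkyne carbon C10, and the other alkyne carbon, C7, bears a hydrogen. The reaction as drawn is `CC(C)O[C:4](=[O:5])[CH:2]=[C:9]=[O:3].CO[C:10]#[CH:7]>>CO[c:10]1[o:5][c:4](OC(C)C)[cH:2][c:9](=[O:3])[cH:7]1`. As drawn, from left to right, this step is a [4+2] cycloaddition of an alpha-oxoketene with an alkyne to a 4H-pyran-4-one. Two bonds form, O5-C10 and C9-C7, so a six-membered ring closes through O5, C4, C2, C9, C7 and C10. The drawn product keeps the methoxy group on C10 and the isopropoxy group on C4, with O3 as the ring carbonyl oxygen on C9.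

The forecaster reasoned that C9 would be the electrophilic site, pulled further toward electron deficiency by the ester group. It reasoned that the methoxy group would push electron density onto C7. The forecaster judged that this matched push and pull should keep the barrier low. It assumed that attack at the central ketene carbon would need little geometric reorganization. For the overall energy, the forecaster reasoned that two weak pi bonds would be traded for two new sigma bonds. It expected a conjugated product ring to add further stabilization. The forecaster judged ketenes to be high-energy reactants; it expected a strongly downhill step.

How high is the saddle point? Energies are given in electronic energy at ωB97M-V/def2-TZVP//B3LYP-D3(BJ)/def2-SVP in the gas phase, unless something else is named, and a barrier is counted from the separated molecules. The calculation finds a barrier in electronic energy above the separated molecules at ωB97M-V/def2-TZVP//B3LYP-D3(BJ)/def2-SVP in the gas phase that comes to 11.3 kcal/mol. The blind forecast of 12.0 kcal/mol for the barrier in electronic energy above the separated molecules at ωB97M-V/def2-TZVP//B3LYP-D3(BJ)/def2-SVP in the gas phase lies 0.7 kcal/mol over the calculated value and counts as a hit.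

With zero-point energy included, the step shows a barrier in electronic energy with zero-point energy above the separated molecules at ωB97M-V/def2-TZVP//B3LYP-D3(BJ)/def2-SVP in the gas phase that comes to 12.1 kcal/mol. The enthalpy of activation is the enthalpy difference between the saddle point and its starting molecules, which takes in zero-point energy, thermal energy and the pressure-volume term. For enthalpy, the computed step has a barrier in enthalpy above the separated molecules at ωB97M-V/def2-TZVP//B3LYP-D3(BJ)/def2-SVP in the gas phase that comes to 11.8 kcal/mol. Free energy comes next, and here the saddle point stands at a barrier in free energy (harmonic, 1 atm) above the separated molecules at ωB97M-V/def2-TZVP//B3LYP-D3(BJ)/def2-SVP in the gas phase that comes to 24.0 kcal/mol. Going from electronic energy to free energy (harmonic, 1 atm) at B3LYP-D3(BJ)/def2-SVP in the gas phase raises the barrier, counted from the separated molecules, by 12.7 kcal/mol. The treatment of the low modes is a further choice, and it brings a barrier in free energy (low modes after Grimme, 1 atm) above the separated molecules at ωB97M-V/def2-TZVP//B3LYP-D3(BJ)/def2-SVP in the gas phase that comes to 24.9 kcal/mol. The standard state is the remaining choice, which brings a barrier in free energy (harmonic, 1 M) above the separated molecules at ωB97M-V/def2-TZVP//B3LYP-D3(BJ)/def2-SVP in the gas phase that comes to 22.1 kcal/mol. Beside it stands a barrier in free energy (low modes after Grimme, 1 M) above the separated molecules at ωB97M-V/def2-TZVP//B3LYP-D3(BJ)/def2-SVP in the gas phase that comes to 23.0 kcal/mol.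

Where does the step lead? The path ends on a -47.7 kcal/mol reaction energy in electronic energy between the minima at the two ends of the path at ωB97M-V/def2-TZVP//B3LYP-D3(BJ)/def2-SVP in the gas phase. The same two minima show a -50.7 kcal/mol reaction energy in electronic energy between the minima at the two ends of the path at B3LYP-D3(BJ)/def2-SVP in the gas phase. The two sides give a -55.7 kcal/mol reaction energy in electronic energy between the separate, relaxed molecules of the two sides at ωB97M-V/def2-TZVP//B3LYP-D3(BJ)/def2-SVP in the gas phase. The blind forecast of -55.0 kcal/mol for the reaction energy in electronic energy between the separate, relaxed molecules of the two sides at ωB97M-V/def2-TZVP//B3LYP-D3(BJ)/def2-SVP in the gas phase lies 0.7 kcal/mol over the calculated value and counts as a hit.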